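Bonds to make and break in `CC[C:8](=[O:9])[CH-:1][N+:2]#[C:6]c1ccccc1OC>>CC[c:8]1[o:9][c:6](-c2ccccc2OC)[n:2][cH:1]1`: C6-O9 forms, and no bond breaks outright. The step drawn here, read from left to right, is a ring closure of a C-acyl nitrile ylide to an oxazole. Around the new bond the rest of the ring gets rewritten: C8-O9 drops to a single bond, C1-C8 rises to a double bond, and C6-N2, drawn triple in the reactant, becomes a ring bond.

What sits on the reacting atoms: C8 carries the ethyl group, C6 the ortho-methoxyphenyl group, C1 one hydrogen. Neither of the two groups is touched in the drawing; each stays on its carbon. The reactant has a formal minus on C1 and a formal plus on N2, and the drawn product has no formal charges. O9 starts as the carbonyl oxygen on C8 and has to reach C6 across the chain through C1 and N2. The product is a five-membered ring.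

Open questions for these notes. How close has O9 come to C6 at the saddle point? How much of the new bond exists there? Does charge shift on those two atoms on the way? How high is the barrier, and where does the step end?

By bond order is meant the Wiberg bond order in the IAO basis, by charge the IAO charge, at B3LYP-D3(BJ)/def2-SVP. The optimised saddle point has a single imaginary frequency of 114i cm-1. Its geometry puts C6-O9 at 2.49 Å at the transition state, and the closed ring comes in with C6-O9 at 1.37 Å at the product end of the path. For the new bond the calculation has a bond order of 0.17 for C6-O9 at the transition state, and C6-O9 stands at 11% of its change in bond order. Around the ring, the same structure shows a bond order of 1.25 for C1-C8, a bond order of 2.22 for C6-N2 and a bond order of 1.59 for C8-O9. This is an early transition state.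

Now the charges on the pair. C6 has a charge of 0.18 e on C6 at the reactant end of the path, then a charge of 0.22 e on C6 at the transition state. O9 has a charge of -0.50 e on O9 at the reactant end of the path, then a charge of -0.51 e on O9 at the transition state.

Next, the height of the climb. Unless something else is named, an energy here is an electronic energy at ωB97M-V/def2-TZVP on geometries from B3LYP-D3(BJ)/def2-SVP in the gas phase and a barrier is counted from the minimum at the reactant end of the path. The calculation gives a 0.6 kcal/mol barrier at ωB97M-V/def2-TZVP//B3LYP-D3(BJ)/def2-SVP in the gas phase, in electronic energy, above the minimum at the reactant end of the path. What does a continuum medium do to that climb? For the polar case, the barrier, counted from the reactant at its lowest located minimum, rises by 1.4 kcal/mol on the way from the gas phase into the SMD (solvation model based on density) continuum model of acetonitrile, at B3LYP-D3(BJ)/def2-SVP, in electronic energy. For the other solvent, the barrier, counted from the reactant at its lowest located minimum, moves by 0.8 kcal/mol on the way from the gas phase into a conductor-like polarizable continuum model of toluene, at B3LYP-D3(BJ)/def2-SVP, in electronic energy: the two values count as about the same.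

Last question, the end of the step: the computed profile closes with a reaction energy of -44.1 kcal/mol at ωB97M-V/def2-TZVP//B3LYP-D3(BJ)/def2-SVP in the gas phase, in electronic energy, between the minima at the two ends of the path.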